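`N#CC[S:4](=O)CC#N.Fc1ccc([C:8](=[O:7])[O:5][OH:9])cc1`

S4 carries one oxygen and two methylene carbons, each of which bears a cyano group. O9 is bonded to H9 and to O5, and O5 is joined to C8, which bears the doubly bonded O7 and a benzene ring with fluorine opposite C8. The step as drawn is `N#CC[S:4](=O)CC#N.Fc1ccc([C:8](=[O:7])[O:5][OH:9])cc1>>N#CC[S:4](=O)(CC#N)=[O:9].Fc1ccc([C:8]([OH:7])=[O:5])cc1`. The step drawn here, read from left to right, is an oxidation of a sulfoxide to a sulfone by a peracid. The barrier is computed for the neutral sulfoxide and the neutral peracid in the gas phase, so it gives no rate, and this step alone does not show how a sulfoxide compares with its sulfide. For the discussion that comes next, partner A is `N#CC[S:4](=O)CC#N`, which bears S4, and partner B is `[O:7]=[C:8]([O:5][OH:9])c1ccc(F)cc1`, which bears H9, O5, O7, C8 and O9.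

Read from the drawing, S4-O9 and H9-O7 form, while O9-H9 and O9-O5 break. On the carbonyl side, O5-C8 rises to a double bond and C8-O7 drops to a single bond. Three questions are open. How far has the oxygen transfer to sulfur come at the saddle point? Does the hydrogen shift keep pace with cleavage of the oxygen-oxygen bond? Which partner gives up electrons?

The saddle point, with a single imaginary frequency of 426i cm-1, shows 2.01 Å for S4-O9 and 1.52 Å for H9-O7 and 1.03 Å for O9-H9 and 1.84 Å for O9-O5 at the transition state. Against these stand O9-O5 measuring 1.42 Å at the reactant end of the path and O9-H9 measuring 0.99 Å. To place the bonds on the way from reactant to product, note that bond orders are Wiberg bond orders in the IAO basis and charges are IAO charges, at B3LYP-D3(BJ)/def2-SVP. For the heavy atoms, O9-O5 stands at 51% of its change in bond order at the transition state, and S4-O9 stands at 36% of its change in bond order. For H9, which passes from O9 to O7, H9-O7 stands at 19% of its change in bond order, and O9-H9 stands at 16% of its change in bond order. Along the path H9-O7 and O9-H9 change together, and along the path O9-O5 changes before O9-H9. On average the four forming and breaking bonds stand at 31% of their change in bond order at the transition state, and the saddle point is early. Along the path the bonds change in one stage.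

Now the electrons. Partner A has given up 0.42 e of charge at the transition state. On sulfur itself, the path shows S4 with a charge of 1.08 e at the reactant end of the path and S4 with a charge of 1.34 e at the transition state. Among the frontier orbitals, the gap from the HOMO of partner A to the LUMO of partner B at B3LYP-D3(BJ)/def2-SVP, 5.7 eV, is smaller than the gap from the HOMO of partner B to the LUMO of partner A at B3LYP-D3(BJ)/def2-SVP, 6.1 eV.

How high is the climb to this saddle point? Here the level is ωB97X-D/def2-SVP//B3LYP-D3(BJ)/def2-SVP in the gas phase, energies are told in electronic energy and a barrier is measured from the complex of the two partners, save where something else is named. The calculation gives a barrier of 31.5 kcal/mol at ωB97X-D/def2-SVP//B3LYP-D3(BJ)/def2-SVP in the gas phase, in electronic energy, above the complex of the two partners. And where does the step end? Beyond the saddle point comes a reaction energy of -60.4 kcal/mol at ωB97X-D/def2-SVP//B3LYP-D3(BJ)/def2-SVP in the gas phase, in electronic energy, between the minima at the two ends of the path. The def2-SVP basis is too small for the bonds of oxidised sulfur. This step's reaction energy is better taken from ωB97M-V/def2-TZVP, which on the same geometries gives -70.9 kcal/mol. ωB97X-D/def2-SVP puts the barriers of this class too high, and here B3LYP-D3(BJ)/def2-SVP happens to be the better guide: in the gas phase it gives this step an electronic barrier of 22.8 kcal/mol above the complex of the two partners.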